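The forecaster saw the two drawn structures, the list of bonds that change, and the kind of calculation that was asked for. It saw no energy, no length and no bond order. The reactant is `[H]/N=[CH:4]\[C@H:5](C)/[C:9](O)=[CH:8]\C` and the product is `[H]/N=[CH:4]\[C@@H:8](C)/[C:9](O)=[CH:5]\C`.

What must happen can be read from the drawing. C4 is the imine carbon, and in the reactant it is bonded to C5, which also bears a methyl group and is joined to C9. C9 carries the hydroxyl group and is doubly bonded to C8. In the product C4 sits on C8. The C5-C4 bond breaks and the C4-C8 bond forms. C5-C9 rises to a double bond, and C9-C8 drops to a single bond. The reacting atoms C4, C5, C9 and C8 make a ring of four atoms at the transition state.

Where along the path would the saddle point lie? The forecaster reasoned that reactant and product have the same connectivity with only the roles of the labels exchanged, so that the two ends should be equal in energy. It reasoned that the transition state would therefore sit midway, with C4 bridging C5 and C8 about symmetrically.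

How long would the two partial bonds be? The forecaster expected both to be of essentially equal length, beyond a covalent bond but still within bonding reach.

How high would the barrier be? The forecaster thought a shift of this kind electronically awkward, and it expected the transition state to take on some character of separated electrons or charges. It reasoned that the hydroxyl group on C9, the imine nitrogen next to C4 and the methyl groups would ease this somewhat, and it expected the barrier to stay high all the same.

Now the optimised saddle point. It has a single imaginary frequency of 646i cm-1, and C4-C8 makes up 50% of the stretching of the two forming and breaking bonds in the imaginary mode. For the forming bond the structure shows a C4-C8 distance of 2.14 Å at the transition state. On this length, the forecast of 2.15 Å for C4-C8 was 0.01 Å too long, which counts as a hit.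

The breaking bond starts from a C5-C4 distance of 1.53 Å at the reactant end of the path. The saddle point has a C5-C4 distance of 2.10 Å at the transition state. The forecast of 2.15 Å for C5-C4 was 0.05 Å too long, which counts as a hit.

How far have the bonds come? A word on the measures: the charges are IAO charges and the bond orders are of Wiberg's kind, in the IAO basis, at B3LYP-D3(BJ)/def2-SVP. By these measures C4-C8 has made 32% of its change in bond order at the transition state, and C5-C4 has made 65% of its change in bond order. The mean of both is given too: the two forming and breaking bonds have made 49% of their change in bond order on average. As to the place of the saddle point, the blind forecast that the transition state would be central holds: the transition state is central.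

That leaves the energies. Their convention: what follows is electronic energy at ωB97M-V/def2-TZVP on geometries from B3LYP-D3(BJ)/def2-SVP in the gas phase wherever nothing else is named, with each barrier counted from the minimum at the reactant end of the path. The two ends of the path are separated by a -2.5 kcal/mol reaction energy in electronic energy between the minima at the two ends of the path at ωB97M-V/def2-TZVP//B3LYP-D3(BJ)/def2-SVP in the gas phase. The other two levels come before the reference one: the climb comes out as a 66.6 kcal/mol barrier in electronic energy above the minimum at the reactant end of the path at B3LYP-D3(BJ)/def2-SVP in the gas phase. A second functional yields a 69.0 kcal/mol barrier in electronic energy above the minimum at the reactant end of the path at M06-2X/def2-TZVP//B3LYP-D3(BJ)/def2-SVP in the gas phase. The calculation finds a 71.7 kcal/mol barrier in electronic energy above the minimum at the reactant end of the path at ωB97M-V/def2-TZVP//B3LYP-D3(BJ)/def2-SVP in the gas phase. Against this number, the blind forecast of 38.0 kcal/mol for the barrier in electronic energy above the minimum at the reactant end of the path at ωB97M-V/def2-TZVP//B3LYP-D3(BJ)/def2-SVP in the gas phase was 33.7 kcal/mol too low.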